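`CS(=O)(=O)/[CH:5]=[CH:2]/[CH:4]=[CH2:6].FC(F)[CH:7]=[O:3]`

I look at the groups first. A methylsulfonyl group sits on C5, at one end of a four-carbon chain. C6, the other end, is a bare methylene end. A difluoromethyl group sits on C7, the aldehyde carbon, and O3 is the carbonyl oxygen on that same carbon. I write the step down: `CS(=O)(=O)/[CH:5]=[CH:2]/[CH:4]=[CH2:6].FC(F)[CH:7]=[O:3]>>CS(=O)(=O)[C@H:5]1[CH:2]=[CH:4][CH2:6][O:3][C@H:7]1C(F)F`.

As drawn, from left to right, this step is a hetero-Diels-Alder reaction of a diene with a heterodienophile.

I read the bonds off the drawing. C5-C7 forms. C6-O3 forms. The ring of the product runs C5, C2, C4, C6, O3, C7, so it has six atoms. C2-C4 rises to a double bond. C5-C2 drops to a single bond, and so does C4-C6. C7-O3 drops to a single bond as well. I commit to that reading.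

How hard should this be? The forecaster reasoned that the sulfonyl group would lower the occupied frontier orbital of the diene. The forecaster judged that the difluoromethyl group would add no donor character. The forecaster concluded that both partners were electron poor, and that neither mode of demand would be strongly activated. It reasoned that a carbonyl partner would pay for losing a strong carbon-oxygen pi bond. It also reasoned that the new bond C5-C7 would join two substituted carbons at a cost. The barrier should then sit above that of a plain diene adding to a plain aldehyde.

And the energy of the whole step? The forecaster expected a clearly downhill step from the strong new carbon-oxygen sigma bond. It thought the carbonyl pi bond given up would trim that gain.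

Now the saddle point. I need the convention: unless something else is named, an energy here is an electronic energy at ωB97M-V/def2-TZVP on geometries from B3LYP-D3(BJ)/def2-SVP in the gas phase and a barrier is counted from the separated molecules. The calculation gives a barrier that comes to 19.9 kcal/mol above the separated molecules, in electronic energy at ωB97M-V/def2-TZVP//B3LYP-D3(BJ)/def2-SVP in the gas phase.

The blind forecast of 28.0 kcal/mol for the barrier in electronic energy above the separated molecules at ωB97M-V/def2-TZVP//B3LYP-D3(BJ)/def2-SVP in the gas phase turned out 8.1 kcal/mol too high.

I keep the geometries and change only the level. The barrier in electronic energy above the separated molecules in the gas phase, always with the saddle point and the minima on both sides as optimised at B3LYP-D3(BJ)/def2-SVP, comes to 11.1 kcal/mol at B3LYP-D3(BJ)/def2-SVP, 12.9 kcal/mol at B3LYP-D3(BJ)/6-31G(d), 18.6 kcal/mol at B3LYP-D3(BJ)/def2-TZVP, 15.5 kcal/mol at ωB97X-D/def2-SVP and 19.9 kcal/mol at ωB97M-V/def2-TZVP. I take the shifts one by one. I begin with a swap of basis set: going from B3LYP-D3(BJ)/def2-SVP to B3LYP-D3(BJ)/6-31G(d)//B3LYP-D3(BJ)/def2-SVP, in electronic energy in the gas phase, raises the barrier, counted from the separated molecules, by 1.8 kcal/mol. A second swap is next: going from B3LYP-D3(BJ)/def2-SVP to B3LYP-D3(BJ)/def2-TZVP//B3LYP-D3(BJ)/def2-SVP, in electronic energy in the gas phase, raises the barrier, counted from the separated molecules, by 7.5 kcal/mol. Then I keep the basis set and change the functional: going from B3LYP-D3(BJ)/def2-SVP to ωB97X-D/def2-SVP//B3LYP-D3(BJ)/def2-SVP, in electronic energy in the gas phase, raises the barrier, counted from the separated molecules, by 4.4 kcal/mol.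

Last comes the medium. I put the molecules into a continuum, two models for each of two solvents. The one solvent: the barrier, counted from the separated molecules, moves by 0.8 kcal/mol on the way from the gas phase into a conductor-like polarizable continuum model of acetonitrile, at B3LYP-D3(BJ)/def2-SVP, in electronic energy: the two values count as about the same. Its second model: the barrier, counted from the separated molecules, moves by 0.1 kcal/mol on the way from the gas phase into the SMD (solvation model based on density) continuum model of acetonitrile, at B3LYP-D3(BJ)/def2-SVP, in electronic energy: the two values count as about the same. Then the other solvent: the barrier, counted from the separated molecules, moves by 0.5 kcal/mol on the way from the gas phase into a conductor-like polarizable continuum model of toluene, at B3LYP-D3(BJ)/def2-SVP, in electronic energy: the two values count as about the same. And its second model: the barrier, counted from the separated molecules, moves by 0.6 kcal/mol on the way from the gas phase into the SMD (solvation model based on density) continuum model of toluene, at B3LYP-D3(BJ)/def2-SVP, in electronic energy: the two values count as about the same.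

Where does the step lead? The path shows a reaction energy that comes to -22.4 kcal/mol between the minima at the two ends of the path, in electronic energy at ωB97M-V/def2-TZVP//B3LYP-D3(BJ)/def2-SVP in the gas phase. The step has a reaction energy that comes to -21.2 kcal/mol between the minima at the two ends of the path, in electronic energy at B3LYP-D3(BJ)/def2-SVP in the gas phase. The two sides give a reaction energy that comes to -33.7 kcal/mol between the separate, relaxed molecules of the two sides, in electronic energy at ωB97M-V/def2-TZVP//B3LYP-D3(BJ)/def2-SVP in the gas phase.

The blind forecast of -18.0 kcal/mol for the reaction energy in electronic energy between the separate, relaxed molecules of the two sides at ωB97M-V/def2-TZVP//B3LYP-D3(BJ)/def2-SVP in the gas phase turned out 15.7 kcal/mol too high.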